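Let us start at the fork: the same two molecules on the board, the diene `Cl/[CH:5]=[CH:6]/[CH:2]=[CH2:9]` and the alkene `O=C1N(C2CC2)C(=O)[CH:3]=[CH:7]1`, and two ways for them to meet, one named endo and one named exo. Walk along the diene and we pass C5, which carries the chlorine, then C6, then C2, and finally C9, a methylene end. In the alkene, C3 and C7 are the two doubly bonded carbons of a five-membered ring, and that ring also holds two carbonyl groups and a nitrogen bearing a cyclopropyl group.

The whole change, on one line, is `Cl/[CH:5]=[CH:6]/[CH:2]=[CH2:9].O=C1N(C2CC2)C(=O)[CH:3]=[CH:7]1>>O=C1N(C2CC2)C(=O)[C@@H:3]2[C@H:5](Cl)[CH:6]=[CH:2][CH2:9][C@H:7]12`. Two bonds form, C9-C7 and C5-C3, and the reacting atoms make a ring of six. Inside that ring, C2-C6 rises to a double bond, while C9-C2, C6-C5 and C7-C3 each drop to a single bond. The new six-membered ring shares the C3 and C7 carbons with the old five-membered ring, and the chlorine stays on C5.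

Both paths make and change exactly these bonds. What divides them is the name: the endo path ends at `O=C1[C@@H:3]2[C@H:5](Cl)[CH:6]=[CH:2][CH2:9][C@@H:7]2C(=O)N1C1CC1` and the exo path ends at `O=C1[C@H:3]2[C@H:5](Cl)[CH:6]=[CH:2][CH2:9][C@H:7]2C(=O)N1C1CC1`. These two products have the same connectivity and differ in configuration at C3 and C7 relative to C5.

That leaves several open questions on the board. The two ends of the diene carry different groups, so are the two new bonds equally long at a transition state? Do the two transition states differ in those distances? How high is each barrier? And what separates the two products in energy?

We begin with the endo path and look at the two distances between the carbons that are joining. In its optimised structure, C5-C3 at the endo transition state, 2.35 Å, is longer than C9-C7, 2.18 Å. Now we turn to the exo path and look at the same pair of carbons, where C5-C3 at the exo transition state, 2.35 Å, is longer than C9-C7, 2.20 Å.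

Next we put the two structures side by side, and for that we need a measure of bond progress as well as distance. By bond order is meant the Wiberg bond order in the IAO basis, at B3LYP-D3(BJ)/def2-SVP. With both measures on the board, the two paths are about the same in the C9-C7 distance, the C5-C3 distance, the share of its change in bond order that C9-C7 has made and the share of its change in bond order that C5-C3 has made, all at the transition state. The names endo and exo remain the difference between the two structures that we have in hand.

Where do these saddle points stand along their paths? In the calculation, the transition state is early in both paths.

Now for the heights, where we have to fix our convention before we write anything down. The level is ωB97M-V/def2-TZVP//B3LYP-D3(BJ)/def2-SVP in the gas phase and the energies are given in electronic energy, unless something else is named; a barrier is counted from the separated molecules. Each path now gets its barrier from the same starting pair, and we can write the two side by side. Moving across the fork, going from the exo path to the endo path lowers the barrier in electronic energy above the separated molecules at ωB97M-V/def2-TZVP//B3LYP-D3(BJ)/def2-SVP in the gas phase by 3.3 kcal/mol, from 16.0 kcal/mol to 12.7 kcal/mol. For the two names we began with, the endo path is favoured over the exo path, of the paths computed.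

What about the far end of each path, the two products with their new rings? Here the calculation compares the two sides of each reaction, and the reaction energy in electronic energy between the separate, relaxed molecules of the two sides at ωB97M-V/def2-TZVP//B3LYP-D3(BJ)/def2-SVP in the gas phase on the exo path, -48.4 kcal/mol, and that on the endo path, -49.3 kcal/mol, are about the same.

One question remains on the board: how far does the gap between the two barriers hang on the method? The same two transition states have another pair of barriers to set beside the first, and the barrier in electronic energy above the separated molecules at B3LYP-D3(BJ)/def2-SVP in the gas phase on the exo path, 8.8 kcal/mol, is higher than that on the endo path, 5.6 kcal/mol.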